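The bonds to be made and broken carry their atom labels in `[H]/N=[C:1](/[N:4](C)[C:2](=C)N)[N:6](C)N>>C[N:4]=[C:1]=N.C=[C:2](N)[N:6](C)N`. The steps of one class all share one pattern of changing bonds between the same elements; in this step a carbon-nitrogen bond forms, two carbon-nitrogen bonds break and a carbon-nitrogen single bond becomes a double bond; the members are steps that start from one molecule, taken from a public data set and computed anew. The class takes in which changing bonds share an atom and leaves out all else in a structure; in size the members go up to 10 non-hydrogen atoms.

N6-C2 is the one bond to make, and N4-C2 and N6-C1 are the two to break. The starting molecule is a guanidine. Its central carbon, C1, carries a double bond to a nitrogen with one hydrogen and single bonds to N4 and N6. N4 carries a methyl group and joins C1 to C2. C2 is an alkene carbon: it has a double bond to a methylene end and an amino group beside it. N6 carries a methyl group and an amino group, a hydrazine unit on C1. In the drawing N6 and C2 have no bond between them, and they are linked through C1 and N4. At the saddle point the reacting atoms C1, N4, C2 and N6 form a ring of four atoms. C2, with its methylene end and amino group, changes partner from N4 to N6, and N4-C1 rises to a double bond. The step gives two molecules. One product is a methyl carbodiimide: C1 now stands between two double bonds to nitrogen, and N4 bears C1 and its methyl group alone. The other product is a hydrazine with N6-C2 as its new bond, C2 now an alkene carbon bearing N6 and the amino group.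

Electronic energies in the gas phase, barriers from the minimum at the reactant end of the path; both levels on geometries from B3LYP-D3(BJ)/def2-SVP. From B3LYP/def2-SVP to B3LYP-D3(BJ)/def2-SVP this step's barrier goes from 65.2 kcal/mol to 64.8 kcal/mol: by -0.4 kcal/mol. Its class, 162 steps computed alike, has a median of -0.7 kcal/mol for that change, with eight of ten from -1.6 kcal/mol to +0.2 kcal/mol: this step lies inside that span. The class moves by -0.7 kcal/mol in the median, by less than its allowance; on a single step the median may help or not; for a next step computed alike expect the barrier at B3LYP-D3(BJ)/def2-SVP within 0.9 kcal/mol of its barrier at B3LYP/def2-SVP plus the class's median: the sum lay that near in eight of ten or more of the steps counted. This step's own barriers, 65.2 kcal/mol at B3LYP/def2-SVP and 64.8 kcal/mol at B3LYP-D3(BJ)/def2-SVP, differ by 0.4 kcal/mol; the class's median added gives a sum of 64.5 kcal/mol, 0.3 kcal/mol away: within the allowance. This step is itself among the 162 steps counted.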